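The bonds that have to be made and broken are named by the atom labels of `COC(OC)[N:1]=[C:8]=[N:10]C.[O:4]=[CH:5][OH:3]>>COC(OC)[NH:1]/[C:8](=[N:10]/C)[O:4][CH:5]=[O:3]`. The step drawn here, read from left to right, is an addition of a carboxylic acid to a carbodiimide over a ring of six, giving the O-acylisourea. On the reactant side stand two molecules. One is `C[N:10]=[C:8]=[N:1]C(OC)OC`, a carbodiimide: C8 is double-bonded to N1 and to N10, N10 carries a methyl group, and N1 carries a carbon with one hydrogen and two methoxy groups. The other, `[O:4]=[CH:5][OH:3]`, is formic acid: C5 bears one hydrogen, a double bond to O4 and a single bond to O3, and O3 carries H3. N1-H3 forms and O3-H3 breaks, and H3 passes from O3 to N1. C8-O4 is the new bond between the two molecules. N1-C8 drops to a single bond. O4-C5 drops to a single bond, and C5-O3 rises to a double bond. The product, `C/[N:10]=[C:8](/[NH:1]C(OC)OC)[O:4][CH:5]=[O:3]`, is a single molecule. Its C8 bears N1, O4 and a double bond to N10. N1 now carries the former H3 besides its carbon with the two methoxy groups. O4 links C8 to C5, and C5 bears one hydrogen and the double bond to O3, a formate ester group. Electronic energies in the gas phase are used throughout; the two levels differ in how the energy is computed, not in the structures: the geometries are those of B3LYP-D3(BJ)/def2-SVP; each reaction energy is taken between the separate, relaxed molecules of the two sides. The reaction energy of this step is -15.3 kcal/mol at M06-2X/def2-TZVP, -16.3 kcal/mol at ωB97M-V/def2-TZVP: the reaction energy shifts by -1.0 kcal/mol. For this class (71 counted steps), the shift has its median at -1.1 kcal/mol; -1.4 kcal/mol to -0.8 kcal/mol holds eight of ten; this step is not among those counted; it lies inside that span. For a further step of this class, take 1.1 kcal/mol off the value at M06-2X/def2-TZVP, and the result estimates that step's reaction energy at ωB97M-V/def2-TZVP, give or take 0.3 kcal/mol, that span's farthest reach from its median; that margin is on the change of level alone. Worked on this step, -15.3 kcal/mol less 1.1 kcal/mol makes -16.4 kcal/mol, where ωB97M-V/def2-TZVP gives -16.3 kcal/mol; the difference, 0.1 kcal/mol, is inside the margin; the rule aside, 1.0 kcal/mol separates the value at M06-2X/def2-TZVP from the value at ωB97M-V/def2-TZVP.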